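Notes for later. At the reactant end of the path sit two partners, the alkene `C/[CH:7]=[CH:10]\c1cc(F)cc(F)c1` and the peracid `C[C:9](=[O:2])[O:4][OH:5]`. In the alkene, C7 carries the methyl group, C10 carries the ring with two fluorines, and C7-C10 is the double bond. In the peracid, C9 carries a methyl group, a double bond to O2 and a single bond to O4; O4 is joined to O5, and O5 holds H5. The whole step as drawn: `C/[CH:7]=[CH:10]\c1cc(F)cc(F)c1.C[C:9](=[O:2])[O:4][OH:5]>>C[C@@H:7]1[C@H:10](c2cc(F)cc(F)c2)[O:5]1.C[C:9]([OH:2])=[O:4]`. The step drawn here, read from left to right, is an epoxidation of an alkene by a peracid (the Prilezhaev reaction). The products are `C[C@H]1O[C@H]1c1cc(F)cc(F)c1`, with a three-membered ring containing one oxygen, and `CC(=O)O`.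

Reading the labels across the arrow: three bonds form, C7-O5, C10-O5 and H5-O2, and two break, O5-H5 and O5-O4. O5 stands in four of those five bonds. So O5 ends up bridging C7 and C10, while H5 ends up on O2. On the drawing, C7-C10 drops to a single bond, C9-O2 drops to a single bond and O4-C9 rises to a double bond.

For the numbers that come next, the level is B3LYP-D3(BJ)/def2-SVP in the gas phase, the energies are given in electronic energy and a barrier is counted from the complex of the two partners, unless something else is named. Also, charges are IAO charges and bond orders are Wiberg bond orders in the IAO basis.

Now along the path. Look at O5 with C7, C10, O4 and H5, and at H5 with O2. 4% into the stretch of the path in which the bonds change, the electronic energy at B3LYP-D3(BJ)/def2-SVP in the gas phase stands at 11.1 kcal/mol above the complex of the two partners; C7-O5 is 2.32 Å long (bond order 0.07), C10-O5 is 2.46 Å long (0.06), H5-O2 is 1.72 Å long (0.10), O5-H5 is 0.99 Å long (0.75), O5-O4 is 1.53 Å long (0.87).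

Where does the transition state lie? The transition state comes at 34% of the stretch of the path in which the bonds change. How high does it stand? In the calculation that is a barrier of 19.5 kcal/mol above the complex of the two partners, in electronic energy at B3LYP-D3(BJ)/def2-SVP in the gas phase. Beside it stands a barrier of 29.9 kcal/mol above the complex of the two partners, in electronic energy at ωB97M-V/def2-TZVP//B3LYP-D3(BJ)/def2-SVP in the gas phase.

How far have the forming and breaking bonds come there? At the transition state the several forming and breaking bonds stand, on average, at 27% of their change in bond order; under 40% counts as early and over 60% as late, so it is early; the per cent of the stretch measures something else, the place on the way. Which is further along at that point, O5-O4 or O5-H5? O5-O4 is further along than O5-H5 at the transition state. And C7-O5 against O5-H5? C7-O5 is further along than O5-H5 at the transition state.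

Do the bonds change together or one after the other? Along the path O5-H5 lags behind O5-O4, and along the path O5-O4 changes before C10-O5. Where does O5-O4 reach the middle of its change? O5-O4 is half changed at 36% of the stretch of the path in which the bonds change. What of the two bonds at H5, O5-H5 and H5-O2? Along the path H5-O2 and O5-H5 change together. Along the path the bonds change in one stage.

Back to the same five bonds, with H5 and O2 in view. 98% into the stretch of the path in which the bonds change, the electronic energy at B3LYP-D3(BJ)/def2-SVP in the gas phase stands at 29.7 kcal/mol below the complex of the two partners; C7-O5 is 1.43 Å long (bond order 0.92), C10-O5 is 1.66 Å long (0.81), H5-O2 is 1.00 Å long (0.70), O5-H5 is 1.60 Å long (0.15), O5-O4 is 2.39 Å long (0.02). The path goes on beyond the point at 98% of that stretch: the energy there is still 22.4 kcal/mol above the minimum at the product end of the path. The calculation gives a reaction energy that comes to -52.1 kcal/mol between the minima at the two ends of the path, in electronic energy at B3LYP-D3(BJ)/def2-SVP in the gas phase.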